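Question: which bonds change in `CC(C)(C)[C-:7]([CH:4]=[CH2:5])[N+:3](C)=[CH2:2]>>CC(C)(C)[C:7]1=[CH:4][CH2:5][CH2:2][N:3]1C`, and what barrier does this step have?

In the reactant `[CH2:5]=[CH:4][C-:7]([N+:3](=[CH2:2])C)C(C)(C)C`, C7 carries a tert-butyl group and has two further neighbours, C4 and N3. C7 bears the formal negative charge, and N3 beside it bears the formal positive charge. N3 also carries a methyl group, and its double bond runs to C2, a methylene end with two hydrogens. C4 bears one hydrogen and is double-bonded to C5, a second methylene end. The step drawn here, read from left to right, is a 1,5-electrocyclisation of a C-vinyl azomethine ylide.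

The reacting atoms form a chain of five: C2, N3, C7, C4, C5. Each terminus of the chain, C2 and C5, carries only hydrogens. The tert-butyl group stands on C7, the middle atom of the chain, and the methyl group stands on N3, its neighbour. C2-C5 forms as the one new bond, and no bond breaks. C7-C4, single in the reactant, rises to a double bond. N3-C2 drops to a single bond, and C4-C5 drops to a single bond. No hydrogen moves from one atom to another.

The product `C[N:3]1[CH2:2][CH2:5][CH:4]=[C:7]1C(C)(C)C` is a neutral molecule with a new five-membered ring, closed through C2-C5. N3 is now an uncharged ring nitrogen with three single bonds, C7 is a ring alkene carbon bearing the tert-butyl group, and C2 and C5 are ring methylene carbons.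

Electronic energies in the gas phase, barriers from the reactant at its lowest located minimum; both levels on geometries from B3LYP-D3(BJ)/def2-SVP.

The barrier of this step: 6.4 kcal/mol at B3LYP/def2-SVP; 6.3 kcal/mol at B3LYP-D3(BJ)/def2-SVP; the move, -0.1 kcal/mol.

Of its class 93 steps are computed alike: for them that move has a median of -0.5 kcal/mol, and eight of ten lie between -1.0 kcal/mol and +0.1 kcal/mol: this step lies inside that span.

Between B3LYP/def2-SVP and B3LYP-D3(BJ)/def2-SVP the class's median move is small, -0.5 kcal/mol: on a next step of this class computed alike it is the allowance that counts: 0.6 kcal/mol around the barrier at B3LYP/def2-SVP with the median added, as in eight of ten or more of these steps.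

On this step itself 6.4 kcal/mol with the median added gives 5.9 kcal/mol, 0.4 kcal/mol from the 6.3 kcal/mol at B3LYP-D3(BJ)/def2-SVP: within that allowance; taken as it is, the barrier at B3LYP/def2-SVP misses that at B3LYP-D3(BJ)/def2-SVP by 0.1 kcal/mol; this step is one of the 93 steps counted.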